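The ring of atoms in which the bonds change holds five atoms, and the labels of the reaction as drawn name them: `CCOC(=O)[C:2]#[N+:9][O-:5].COC[C:6]#[CH:1]>>CCOC(=O)[c:2]1[n:9][o:5][c:6](COC)[cH:1]1`. As drawn, from left to right, this step is a 1,3-dipolar cycloaddition of a nitrile oxide to an alkyne. The nitrile oxide `CCOC(=O)[C:2]#[N+:9][O-:5]` brings the chain of C2, N9 and O5. C2 carries the ethyl ester group and is joined to N9 by a triple bond; N9 bears a formal positive charge and O5 a formal negative charge. The alkyne `[CH:1]#[C:6]COC` brings C1 and C6, the two carbons of its triple bond. C1 is the terminal carbon and carries a hydrogen, while C6 carries the methoxymethyl group. Two bonds form, C2-C1 and O5-C6, and these two close the ring. No bond is drawn as breaking, and the hydrogen on C1 stays where it is. In the drawn product `CCOC(=O)[c:2]1[cH:1][c:6](COC)[o:5][n:9]1`, the ring runs from C2 to N9, from N9 to O5, from O5 to C6, from C6 to C1 and from C1 back to C2. The ester group stands outside the ring on C2, the methoxymethyl group outside the ring on C6, and the formal charges on N9 and O5 are gone from the drawing.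

Unless something else is named, barriers are counted from the complex of the two partners and given in electronic energy, in the gas phase, at B3LYP-D3(BJ)/def2-SVP. By bond order is meant the Wiberg bond order in the IAO basis. Where on the way does the transition state lie? The transition state lies at 20% of the stretch of the path in which the bonds change. How high is the barrier? The calculation finds a barrier that comes to 11.2 kcal/mol above the complex of the two partners, in electronic energy at B3LYP-D3(BJ)/def2-SVP in the gas phase. Beside it stands a barrier that comes to 14.3 kcal/mol above the complex of the two partners, in electronic energy at ωB97M-V/def2-TZVP//B3LYP-D3(BJ)/def2-SVP in the gas phase. How far have the bond changes come at the transition state? Judged by how far the bond changes have come at the transition state, 17% on average (under 40% early, over 60% late), the transition state is early; the per cent of the stretch says where it lies on the way, which is another measure.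

The atoms to look at are the two pairs that have to bond, C2 with C1 and O5 with C6. 20% into the stretch of the path in which the bonds change, the electronic energy at B3LYP-D3(BJ)/def2-SVP in the gas phase stands at 11.2 kcal/mol above the complex of the two partners; C2-C1 is 2.19 Å long (bond order 0.26), O5-C6 is 2.49 Å long (0.15). Do the two new bonds change together or one after the other? Along the path C2-C1 changes before O5-C6. Where on the path does each of them make its change? C2-C1 has made half of its change by 39% of the stretch of the path in which the bonds change, and O5-C6 has made half of its change by 59% of that stretch. The bonds to look at now are C2-C1 and O5-C6. 99% into the stretch of the path in which the bonds change, the electronic energy at B3LYP-D3(BJ)/def2-SVP in the gas phase stands at 65.4 kcal/mol below the complex of the two partners; C2-C1 is 1.46 Å long (bond order 1.19), O5-C6 is 1.45 Å long (1.05). The point at 99% of that stretch is not the path's end: its energy stands 13.8 kcal/mol above the minimum at the product end of the path. The step comes out with a reaction energy that comes to -79.2 kcal/mol between the minima at the two ends of the path, in electronic energy at B3LYP-D3(BJ)/def2-SVP in the gas phase.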